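`O=[N+]([O-])/[CH:6]=[CH:9]/[CH:1]=[CH2:8].COC(=O)C[CH:5]=[O:7]`

I start where I always start, with what is on the page. The nitro group sits directly on C6, at one end of a four-carbon chain with two double bonds, and the other end, C8, is a plain methylene end. In the partner, C5 is the aldehyde carbon and O7 its oxygen, and C5 carries a methylene group that leads on to the ester group. Drawn in full, the step is `O=[N+]([O-])/[CH:6]=[CH:9]/[CH:1]=[CH2:8].COC(=O)C[CH:5]=[O:7]>>COC(=O)C[C@H:5]1[CH2:8][CH:1]=[CH:9][C@@H:6]([N+](=O)[O-])[O:7]1`. As drawn, from left to right, this step is a hetero-Diels-Alder reaction of a diene with a heterodienophile.

Two bonds form, C8-C5 and C6-O7, and the product is a six-membered ring containing O7. C6 now carries the nitro group and the ring oxygen, and C5 carries the side chain with the ester group. In the ring, C1-C9 rises to a double bond. C8-C1 and C9-C6 each drop to a single bond, and C5-O7 drops to a single bond as well. The transition state is endo, and its reacting atoms form a ring of six atoms.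

So how high is the barrier for this step? And when a colleague quotes one number for it, which number is that? One saddle point can carry several honest figures, so I want them side by side before I plan anything around one of them.

Energies are given in electronic energy at ωB97M-V/def2-TZVP//B3LYP-D3(BJ)/def2-SVP in the gas phase and a barrier is counted from the separated molecules, unless something else is named. On that footing the calculation gives a 25.9 kcal/mol barrier at ωB97M-V/def2-TZVP//B3LYP-D3(BJ)/def2-SVP in the gas phase, in electronic energy, above the separated molecules. Bringing in zero-point energy places the saddle point at a 28.4 kcal/mol barrier at ωB97M-V/def2-TZVP//B3LYP-D3(BJ)/def2-SVP in the gas phase, in electronic energy with zero-point energy, above the separated molecules. Enthalpy comes out as a 27.2 kcal/mol barrier at ωB97M-V/def2-TZVP//B3LYP-D3(BJ)/def2-SVP in the gas phase, in enthalpy, above the separated molecules.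

The free energy of activation is the difference in free energy between the transition state and the starting molecules, the quantity that enters the rate constant. For this step the computed figure is a 43.1 kcal/mol barrier at ωB97M-V/def2-TZVP//B3LYP-D3(BJ)/def2-SVP in the gas phase, in free energy (harmonic, 1 atm), above the separated molecules. A second treatment of the low modes yields a 43.4 kcal/mol barrier at ωB97M-V/def2-TZVP//B3LYP-D3(BJ)/def2-SVP in the gas phase, in free energy (low modes after Grimme, 1 atm), above the separated molecules. Changing the standard state gives a 41.2 kcal/mol barrier at ωB97M-V/def2-TZVP//B3LYP-D3(BJ)/def2-SVP in the gas phase, in free energy (harmonic, 1 M), above the separated molecules. With both changes in place, the value is a 41.5 kcal/mol barrier at ωB97M-V/def2-TZVP//B3LYP-D3(BJ)/def2-SVP in the gas phase, in free energy (low modes after Grimme, 1 M), above the separated molecules.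

Now go back to electronic energy, keep the structures fixed and swap the method. Here on the geometries optimised at B3LYP-D3(BJ)/def2-SVP, the saddle point's and those of the minima on both sides, the barrier in electronic energy above the separated molecules in the gas phase comes to 19.1 kcal/mol at B3LYP-D3(BJ)/def2-SVP, 19.3 kcal/mol at B3LYP-D3(BJ)/6-31G(d), 24.8 kcal/mol at M06-2X/6-311+G(d,p), 22.1 kcal/mol at M06-2X/6-31G(d) and 25.9 kcal/mol at ωB97M-V/def2-TZVP. Taking the methods one at a time, with B3LYP-D3(BJ)/def2-SVP as the reference, B3LYP-D3(BJ)/6-31G(d)//B3LYP-D3(BJ)/def2-SVP moves the barrier, counted from the separated molecules, by no more than 0.2 kcal/mol, in electronic energy in the gas phase: the two values count as about the same. Next in the comparison, with B3LYP-D3(BJ)/def2-SVP as the reference, M06-2X/6-31G(d)//B3LYP-D3(BJ)/def2-SVP gives a barrier, counted from the separated molecules, that is 3.0 kcal/mol higher, in electronic energy in the gas phase. The last of them runs the same way: with B3LYP-D3(BJ)/def2-SVP as the reference, M06-2X/6-311+G(d,p)//B3LYP-D3(BJ)/def2-SVP gives a barrier, counted from the separated molecules, that is 5.7 kcal/mol higher, in electronic energy in the gas phase.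

Solvent models come last, two for each of two solvents. The barrier, counted from the separated molecules, rises by 1.8 kcal/mol on the way from the gas phase into a conductor-like polarizable continuum model of toluene, at B3LYP-D3(BJ)/def2-SVP, in electronic energy. The barrier, counted from the separated molecules, rises by 2.1 kcal/mol on the way from the gas phase into the SMD (solvation model based on density) continuum model of toluene, at B3LYP-D3(BJ)/def2-SVP, in electronic energy. The barrier, counted from the separated molecules, rises by 3.1 kcal/mol on the way from the gas phase into a conductor-like polarizable continuum model of acetonitrile, at B3LYP-D3(BJ)/def2-SVP, in electronic energy. The barrier, counted from the separated molecules, rises by 2.7 kcal/mol on the way from the gas phase into the SMD (solvation model based on density) continuum model of acetonitrile, at B3LYP-D3(BJ)/def2-SVP, in electronic energy.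

And where does the step lead? The ring closure shows a reaction energy of -25.3 kcal/mol at ωB97M-V/def2-TZVP//B3LYP-D3(BJ)/def2-SVP in the gas phase, in electronic energy, between the minima at the two ends of the path. The geometry's own method shows a reaction energy of -22.6 kcal/mol at B3LYP-D3(BJ)/def2-SVP in the gas phase, in electronic energy, between the minima at the two ends of the path.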